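Take nothing on trust, and begin with what is drawn. At the reactant end of the path stand two separate species: `F[C:8]F`, in which C8 holds two fluorine atoms and is bonded to nothing else, and `CC(C)=CCC#N`, an alkene with a cyano group at the end of its side chain. The labelled step is `F[C:8]F.C[C:2](C)=[CH:4]CC#N>>C[C:2]1(C)[C:8](F)(F)[C@H:4]1CC#N`.

The step drawn here, read from left to right, is an addition of a singlet carbene to an alkene (cyclopropanation).

Check the drawing atom by atom. C2 carries two methyl groups. C4 carries one hydrogen and a methylene group, and that methylene group bears the cyano group. C2-C4 is the double bond of the alkene. On the right of the arrow, C8 is bonded to C2 and to C4, and it keeps both fluorine atoms. The product holds a three-membered ring. Two bonds form, C8-C2 and C8-C4, and C2-C4 drops to a single bond.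

Distances and energies lie outside any drawing, and for those the calculation is the one witness. Its terms come first: the level here is B3LYP-D3(BJ)/def2-SVP in the gas phase and the kind of energy electronic energy, save where another is named; a barrier is measured from the complex of the two partners. Likewise, bond orders are Wiberg bond orders in the IAO basis.

The atoms to keep in view are C8, C2 and C4. How far does C8 stand from C2 and from C4 at the first point worth checking, and what is the energy there? Once 1% of the stretch of the path in which the bonds change lies behind, the electronic energy at B3LYP-D3(BJ)/def2-SVP in the gas phase has come to 0.6 kcal/mol above the complex of the two partners; C8-C2 measures 2.90 Å (bond order 0.08), C8-C4 measures 2.54 Å (0.12).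

A sceptic wants the saddle point located, with no reliance on the look of the drawing. Where does the transition state lie? The transition state comes at 40% of the stretch of the path in which the bonds change.

The climb to it comes out as a 3.3 kcal/mol barrier at B3LYP-D3(BJ)/def2-SVP in the gas phase, in electronic energy, above the complex of the two partners. Right beside it stands an 8.3 kcal/mol barrier at ωB97M-V/def2-TZVP//B3LYP-D3(BJ)/def2-SVP in the gas phase, in electronic energy, above the complex of the two partners.

Judged by the bond orders of C8-C2 and C8-C4, how far along is that transition state? The two forming bonds have made 36% of their change in bond order at the transition state, on average: by that measure (under 40% early, over 60% late) it is early; where it lies on the way, in per cent of the stretch, is another measure.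

The path has a single stage.

One point proves little, so test another one. What do C8-C2 and C8-C4 measure further along the stretch? Once 51% of the stretch of the path in which the bonds change lies behind, the electronic energy at B3LYP-D3(BJ)/def2-SVP in the gas phase has come to 1.7 kcal/mol above the complex of the two partners; C8-C2 measures 2.46 Å (bond order 0.44), C8-C4 measures 1.77 Å (0.66).

Finished there? At 51% of that stretch the path is not yet at its end: the energy there lies 51.6 kcal/mol above the minimum at the product end of the path. The step as a whole carries a -49.9 kcal/mol reaction energy at B3LYP-D3(BJ)/def2-SVP in the gas phase, in electronic energy, between the minima at the two ends of the path.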